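Trifluoroacetyl member: `O=C(C(F)(F)F)[C@@H:5]1[CH2:7][C:4](=O)[O:1]1>>O=[C:4]=[O:1].O=C(C(F)(F)F)[CH:5]=[CH2:7]`

4-pyridyl member: `O=[C:4]1[CH2:7][C@H:5](c2ccncc2)[O:1]1>>O=[C:4]=[O:1].c1cc([CH:5]=[CH2:7])ccn1`

The pair shown is made of two reactions of a single class: each time, from left to right as drawn, a loss of carbon dioxide from a beta-lactone ([2+2] cycloreversion to an alkene).

The single change between the two structures is the group on C5: a trifluoroacetyl group in the trifluoroacetyl member, a 4-pyridyl ring in the 4-pyridyl member. On the left-hand side of each reaction stands one molecule, a beta-lactone: a four-membered ring of O1, C4, C7 and C5, with a carbonyl oxygen on C4 outside the ring. On the right-hand side stand two molecules, carbon dioxide and an alkene. The carbon dioxide holds C4, O1 and that carbonyl oxygen; the alkene has C5 and C7 as its two double-bonded carbons. In both members, C7-C4 breaks and C5-O1 breaks, so the ring is gone. C7-C5 rises to a double bond, and O1-C4 rises to a double bond. The changed group sits directly on C5, an atom whose bonds change: on the left-hand side on a ring carbon bonded to O1 and C7, on the right-hand side on one end of the alkene. The trifluoroacetyl group is attached through its carbonyl carbon, the 4-pyridyl ring through the ring carbon opposite the nitrogen; the rest of each group is further off.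

Lower means more negative or less positive, and a lower member is named only where the two differ by more than 1.0 kcal/mol; the four numbers rest on the structures optimised at B3LYP-D3(BJ)/def2-SVP; what is compared throughout is the electronic reaction energy in the gas phase; for both members the reaction energy is taken between the separate, relaxed molecules of the two sides, right-hand side less left-hand side.

Taken at B3LYP-D3(BJ)/def2-SVP, the reaction energy is -16.1 kcal/mol in the trifluoroacetyl member's case and -11.8 kcal/mol in the 4-pyridyl member's: a difference of 4.3 kcal/mol, and the trifluoroacetyl member lies lower.

The trifluoroacetyl member has a reaction energy of -21.5 kcal/mol at B3LYP-D3(BJ)/def2-TZVP, the 4-pyridyl member one of -17.0 kcal/mol; the trifluoroacetyl member's reaction energy is the lower of the two, by 4.5 kcal/mol.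

The difference, the 4-pyridyl member's reaction energy less the trifluoroacetyl member's, is itself a reaction energy: that of a formal exchange, the 4-pyridyl member's reaction run forwards and the trifluoroacetyl member's run backwards.

As the level changes, the trifluoroacetyl member's reaction energy shifts by -5.4 kcal/mol, the 4-pyridyl member's by -5.2 kcal/mol; the difference reads +4.3 kcal/mol at B3LYP-D3(BJ)/def2-SVP and +4.5 kcal/mol at B3LYP-D3(BJ)/def2-TZVP and so changes by 0.2 kcal/mol.

For this class the count runs over 196 pairs, which draw on 106 reactions: the median shift of a reaction energy is 5.7 kcal/mol in size, the median change of a difference 0.3 kcal/mol; eight in ten differences change by 0.6 kcal/mol or less; of 140 pairs with a lower member at B3LYP-D3(BJ)/def2-SVP, that member is still the lower at B3LYP-D3(BJ)/def2-TZVP in 133, the other one in none, and the call is too close in 7; this pair is one of the pairs counted for the class.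

If a further pair from the class is to be judged, take the difference at B3LYP-D3(BJ)/def2-TZVP to be its value at B3LYP-D3(BJ)/def2-SVP: within 0.6 kcal/mol of that value eight times out of ten; the ranking is kept in 133 of 140 ranked pairs; single reaction energies are shifted at least twice as much, 5.7 kcal/mol against 0.3 kcal/mol in the median; the 0.6 kcal/mol reflects how the differences scatter, not how accurate either level is.

The rule, applied to this pair, misses by 0.2 kcal/mol, within the 0.6 kcal/mol allowed; the trifluoroacetyl member stays the lower member, at B3LYP-D3(BJ)/def2-SVP and at B3LYP-D3(BJ)/def2-TZVP.

How often such an estimate holds was counted on some computed cases of the class; for further cases it may hold less often.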